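`C[C:5]([CH3:7])=[CH:4][N-:6][N+:3]#[C:10]c1cccc(Cl)c1`

The bonds to be made and broken are H7-C10 and H7-C7 in the reaction `C[C:5]([CH3:7])=[CH:4][N-:6][N+:3]#[C:10]c1cccc(Cl)c1>>C[C:5](=[CH2:7])/[CH:4]=[N:6]\[N:3]=[CH:10]\c1cccc(Cl)c1`. The step drawn here, read from left to right, is a [1,6] shift of hydrogen from a methyl group, cis to the dipole on the far carbon of the vinyl group, to the nitrile carbon of an N-vinyl nitrile imine, giving an azine. This shift is one of two rival steps of this nitrile imine, and this calculation does not show it to beat the other, ring closure to a 4H-pyrazole. In the reactant, C10 carries a chlorophenyl ring, with the chlorine meta to C10, and is triply bonded to N3. N3 bears a formal positive charge and is singly bonded to N6, which bears a formal negative charge. N6 is singly bonded to C4, a carbon with one hydrogen, and C4 is doubly bonded to C5. C5 carries two methyl groups, and C7 is the carbon of the one that supplies H7. In the step, H7 passes from C7 to C10: H7-C10 is the new bond and H7-C7 is gone. The product is an azine with no formal charges. Its C10 bears the former H7 beside the chlorophenyl ring, and N3-C10 is drawn as a double bond. C4-N6 rises to a double bond, and C5-C4 drops to a single bond. C7-C5 rises to a double bond, with C7 as a methylene end. Each reaction energy is taken between the reactant and the product, each at its lowest located minimum; the two levels differ in how the energy is computed, not in the structures: the geometries are those of B3LYP-D3(BJ)/def2-SVP; the energies are electronic, in the gas phase. For this step the calculation gives a reaction energy of -20.3 kcal/mol at B3LYP-D3(BJ)/def2-SVP and of -21.4 kcal/mol at B3LYP-D3(BJ)/def2-TZVP, a shift of -1.1 kcal/mol. Over 99 counted steps of this class, the shift has a median of -1.4 kcal/mol, eight of ten from -1.9 kcal/mol to -0.7 kcal/mol; not among those counted, this step lies inside that span. For a further step in this class, the estimate of the reaction energy at B3LYP-D3(BJ)/def2-TZVP is the value at B3LYP-D3(BJ)/def2-SVP less 1.4 kcal/mol, usually to within 0.7 kcal/mol (how far that span reaches from its median); that margin is on the change of level alone. On this step: -20.3 kcal/mol less 1.4 kcal/mol gives -21.7 kcal/mol; at B3LYP-D3(BJ)/def2-TZVP the calculation gives -21.4 kcal/mol, 0.3 kcal/mol away, inside the margin; taken over unchanged, the value at B3LYP-D3(BJ)/def2-SVP would lie 1.1 kcal/mol from the one at B3LYP-D3(BJ)/def2-TZVP.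

How often such an estimate holds was counted on some computed cases of the class; for further cases it may hold less often.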